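Student: How high is the barrier for this step, and how far does the number differ from one level of theory to another?

Tutor: Look at the groups in the drawing: `FC(F)(F)[C:4]#[N+:8][O-:9].CC[C:3](C(F)(F)F)=[O:6]>>CC[C@@:3]1(C(F)(F)F)[O:9][N:8]=[C:4](C(F)(F)F)[O:6]1`. On the left, C4 carries a trifluoromethyl group and is triple-bonded to N8, which has a formal plus charge and holds O9 with its formal minus charge. In the other molecule, C3 carries a trifluoromethyl group and an ethyl group and is double-bonded to O6. Set the two sides against each other: the two bonds C4-O6 and O9-C3 form, O6-C3 drops to a single bond, and C4-N8 is drawn triple on the left and double on the right. As drawn, from left to right, this step is a 1,3-dipolar cycloaddition of a nitrile oxide to a carbonyl group.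

At the saddle point, C3, O6, C4, N8 and O9 form a ring of five atoms. That saddle point and the minima on both sides were optimised at B3LYP-D3(BJ)/def2-SVP, and every other level is a single point on those structures. Two questions are open: how high is the barrier at the level of the structures, and what does each single point give?

The setting, unless another is named: electronic energy, B3LYP-D3(BJ)/def2-SVP, the gas phase, with a barrier measured from the separated molecules. For the saddle point the calculation gives a barrier that comes to 9.6 kcal/mol in electronic energy above the separated molecules at B3LYP-D3(BJ)/def2-SVP in the gas phase. Across the whole step it finds a -36.8 kcal/mol reaction energy in electronic energy between the separate, relaxed molecules of the two sides at B3LYP-D3(BJ)/def2-SVP in the gas phase.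

What does PBE0-D3(BJ)/def2-SVP give on these structures? The step has a barrier that comes to 10.3 kcal/mol in electronic energy above the separated molecules at PBE0-D3(BJ)/def2-SVP//B3LYP-D3(BJ)/def2-SVP in the gas phase. Its two sides are separated by a -42.3 kcal/mol reaction energy in electronic energy between the separate, relaxed molecules of the two sides at PBE0-D3(BJ)/def2-SVP//B3LYP-D3(BJ)/def2-SVP in the gas phase. Set against B3LYP-D3(BJ)/def2-SVP, PBE0-D3(BJ)/def2-SVP//B3LYP-D3(BJ)/def2-SVP moves the barrier, counted from the separated molecules, by 0.7 kcal/mol: the two values count as about the same; both barriers are in electronic energy in the gas phase.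

And with the other basis set, PBE0-D3(BJ)/def2-TZVP? Here the step has a barrier that comes to 13.5 kcal/mol in electronic energy above the separated molecules at PBE0-D3(BJ)/def2-TZVP//B3LYP-D3(BJ)/def2-SVP in the gas phase. Between its two sides stands a -39.4 kcal/mol reaction energy in electronic energy between the separate, relaxed molecules of the two sides at PBE0-D3(BJ)/def2-TZVP//B3LYP-D3(BJ)/def2-SVP in the gas phase. Set against B3LYP-D3(BJ)/def2-SVP, PBE0-D3(BJ)/def2-TZVP//B3LYP-D3(BJ)/def2-SVP raises the barrier, counted from the separated molecules, by 3.9 kcal/mol; both barriers are in electronic energy in the gas phase.

Now the next name, starting from ωB97X-D/def2-SVP. On those geometries the calculation yields a barrier that comes to 12.7 kcal/mol in electronic energy above the separated molecules at ωB97X-D/def2-SVP//B3LYP-D3(BJ)/def2-SVP in the gas phase. For the whole step it yields a -42.2 kcal/mol reaction energy in electronic energy between the separate, relaxed molecules of the two sides at ωB97X-D/def2-SVP//B3LYP-D3(BJ)/def2-SVP in the gas phase. Set against B3LYP-D3(BJ)/def2-SVP, ωB97X-D/def2-SVP//B3LYP-D3(BJ)/def2-SVP raises the barrier, counted from the separated molecules, by 3.1 kcal/mol; both barriers are in electronic energy in the gas phase.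

What about ωB97X-D/6-311+G(d,p)? The saddle point stands at a barrier that comes to 15.0 kcal/mol in electronic energy above the separated molecules at ωB97X-D/6-311+G(d,p)//B3LYP-D3(BJ)/def2-SVP in the gas phase. The two sides differ by a -38.4 kcal/mol reaction energy in electronic energy between the separate, relaxed molecules of the two sides at ωB97X-D/6-311+G(d,p)//B3LYP-D3(BJ)/def2-SVP in the gas phase. Set against B3LYP-D3(BJ)/def2-SVP, ωB97X-D/6-311+G(d,p)//B3LYP-D3(BJ)/def2-SVP raises the barrier, counted from the separated molecules, by 5.4 kcal/mol; both barriers are in electronic energy in the gas phase.

One level remains, M06-2X/6-311+G(d,p). The step has a barrier that comes to 13.5 kcal/mol in electronic energy above the separated molecules at M06-2X/6-311+G(d,p)//B3LYP-D3(BJ)/def2-SVP in the gas phase. Across the step, on the same geometries, the calculation finds a -44.5 kcal/mol reaction energy in electronic energy between the separate, relaxed molecules of the two sides at M06-2X/6-311+G(d,p)//B3LYP-D3(BJ)/def2-SVP in the gas phase. Set against B3LYP-D3(BJ)/def2-SVP, M06-2X/6-311+G(d,p)//B3LYP-D3(BJ)/def2-SVP raises the barrier, counted from the separated molecules, by 3.9 kcal/mol; both barriers are in electronic energy in the gas phase.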